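Start with the groups at the reacting atoms, as drawn in `CC(=O)[CH:6]=[N+:1]=[N-:5].C[C:7](C=O)=[CH2:4]>>CC(=O)[C@H:6]1[N:1]=[N:5][C@@:7](C)(C=O)[CH2:4]1`.

The step drawn here, read from left to right, is a 1,3-dipolar cycloaddition of a diazo compound to an alkene.

An acetyl group and one hydrogen sit on C6, the carbon of the diazo compound. That carbon is doubly bonded to N1, the middle nitrogen, which carries the formal plus charge, and N5, the end nitrogen, carries the formal minus charge. The alkene has two different ends: C7 bears a methyl group and a formyl group, and C4 is a methylene end with two hydrogens. The product is one neutral molecule, a five-membered ring of C6, N1, N5, C7 and C4, with a double bond between the two nitrogens. Two bonds form: C6-C4 joins the carbon of the diazo compound to the methylene end, and N5-C7 joins the end nitrogen to the carbon with the methyl and formyl groups. C6-N1 drops to a single bond, and C4-C7 drops to a single bond. No bond between two atoms is lost outright. C6 and C7 are stereocentres in the product as drawn, each with four different substituents.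

All energies are electronic energies in the gas phase; the two levels differ in how the energy is computed, not in the structures: the geometries are those of B3LYP-D3(BJ)/def2-SVP; a reaction energy is the difference between the separate, relaxed molecules of the two sides.

At M06-2X/def2-TZVP this step's reaction energy is -23.8 kcal/mol; at ωB97M-V/def2-TZVP it is -28.2 kcal/mol; the shift is -4.4 kcal/mol.

For this class (719 counted steps), the median shift is -4.3 kcal/mol and eight of ten fall between -4.9 kcal/mol and -3.6 kcal/mol; this step is among those counted and lies inside that span.

Given a further step of the class, the class's rule gives that step's reaction energy at ωB97M-V/def2-TZVP as the one at M06-2X/def2-TZVP less 4.3 kcal/mol, with a margin of 0.7 kcal/mol, as far as that span reaches from the median; that margin is on the change of level alone.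

For this step the rule yields -23.8 kcal/mol less 4.3 kcal/mol, that is -28.1 kcal/mol; the calculation at ωB97M-V/def2-TZVP has -28.2 kcal/mol; the difference, 0.1 kcal/mol, is inside the margin.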